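In `O=[S@:8](c1ccccc1F)[O:1][CH2:2][CH:4]=[CH2:9]>>O=[S:8](c1ccccc1F)([CH2:9][CH:4]=[CH2:2])=[O:1]`, C9-S8 has to be made and C2-O1 has to be broken. As drawn, from left to right, this step is a [2,3] rearrangement of an allyl sulfinate to an allyl sulfone. In the reactant, sulfur S8 is a stereocentre drawn with three substituents: a doubly bonded oxygen, a singly bonded oxygen O1, and a benzene ring that carries fluorine on the carbon next to the one bound to S8. O1 links S8 to the allyl chain, whose methylene carbon C2 is joined to C4, and C4 is joined by a double bond to the terminal methylene carbon C9. Sulfur thus starts at the oxygen end of the chain, at C2, and its new carbon partner is C9, at the opposite end. O1-S8 rises to a double bond, C9-C4 drops to a single bond, and C4-C2 rises to a double bond. In the product, S8 bears two doubly bonded oxygens and is no longer a stereocentre, while C2 has become a terminal methylene carbon of the new alkene. Gas phase, electronic energies, barriers from the reactant at its lowest located minimum; the geometries come from B3LYP-D3(BJ)/def2-SVP. -7.1 kcal/mol: by so much this step's barrier moves from B3LYP-D3(BJ)/def2-SVP, 36.4 kcal/mol, to B3LYP-D3(BJ)/def2-TZVP, 29.3 kcal/mol. For that change the class's median is -7.1 kcal/mol over 98 steps computed alike; eight of ten lie between -7.8 kcal/mol and -6.1 kcal/mol; this step lies inside that span. On a next step computed alike the B3LYP-D3(BJ)/def2-SVP barrier and the class's median together estimate the barrier that B3LYP-D3(BJ)/def2-TZVP would give, allowance 1.0 kcal/mol: the sum lay that near in eight of ten or more of the steps counted. This step's own barriers, 36.4 kcal/mol at B3LYP-D3(BJ)/def2-SVP and 29.3 kcal/mol at B3LYP-D3(BJ)/def2-TZVP, differ by 7.1 kcal/mol; once the median is added the distance is 0.0 kcal/mol (the sum: 29.3 kcal/mol): within the allowance. This step is itself among the 98 steps counted.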